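Notes to self on one step. The forecaster could see the structures, the list of bonds that change, the level and the medium, and not a single number of the calculation. Start with the step as drawn: `CC(C)/[CH:6]=[S+:4]/[O-:8].FC(F)(F)[C:9]#[C:1]C(F)(F)F>>CC(C)[C@@H:6]1[S:4][O:8][C:1](C(F)(F)F)=[C:9]1C(F)(F)F`. As drawn, from left to right, this step is a 1,3-dipolar cycloaddition of a sulfine (a thiocarbonyl oxide) to an alkyne. Partner A is `CC(C)/[CH:6]=[S+:4]/[O-:8]`, which bears S4, C6 and O8, and partner B is `FC(F)(F)[C:9]#[C:1]C(F)(F)F`, which bears C1 and C9.

Reading the drawing: partner A has an isopropyl group on C6, C6 is doubly bonded to S4, and S4 carries a formal positive charge while O8 carries a formal negative one. Partner B has a triple bond between C9 and C1, with a trifluoromethyl group on each of these carbons. The product is a five-membered ring running C6, S4, O8, C1, C9, and both kinds of group stay where they were. C6-C9 and O8-C1 form, so two new bonds close the ring. C6-S4 drops to a single bond as drawn, and C9-C1 goes from triple to double.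

The forecaster pictured C6 as the nucleophilic end of the dipole, and it thought that O8 would hold its electrons more tightly. It reasoned that the two trifluoromethyl groups made the alkyne strongly electron-poor. The governing interaction should then be donation from an occupied orbital concentrated on C6 into the empty orbital of partner B. The forecaster concluded that C6-C9 would run ahead of O8-C1 at the transition state. That would mean a tight C6-C9 distance and a considerably longer O8-C1 distance. Forming distances should also run slightly long for an alkyne forced to bend both substituents. The forecaster judged that the electronic match would lower the electronic barrier. It argued that joining two molecules would add a large entropic penalty to the free energy barrier. The forecaster expected a moderately exergonic step and a transition state central overall.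

Now the calculation. The optimised structure is a saddle point with a single imaginary frequency of 322i cm-1. In it we find a C6-C9 distance of 2.39 Å at the transition state. The forecast of 2.15 Å for C6-C9 was 0.24 Å too short. On the oxygen side the distance is an O8-C1 distance of 2.00 Å. The forecast of 2.40 Å for O8-C1 was 0.40 Å too long. Next come a C6-C9 distance of 1.52 Å at the product end of the path and an O8-C1 distance of 1.34 Å.

How far have the bonds come? By bond order is meant the Wiberg bond order in the IAO basis, by charge the IAO charge, at B3LYP-D3(BJ)/def2-SVP. The saddle point carries a bond order of 0.26 for C6-C9 at the transition state and a bond order of 0.34 for O8-C1. The bonds of the old framework stand at a bond order of 1.42 for C6-S4, a bond order of 2.42 for C9-C1 and a bond order of 1.14 for S4-O8. C6-C9 stands at 26% of its change in bond order, and O8-C1 stands at 30% of its change in bond order. The two forming bonds have made 28% of their change in bond order on average, with a synchronicity of 0.92 at the transition state. O8-C1 and C6-C9 are about equally far along at the transition state. The blind forecast that the transition state would be central does not hold: the transition state is early. Along the path the bonds change in one stage.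

On the frontier orbitals, the gap from the HOMO of partner B to the LUMO of partner A at B3LYP-D3(BJ)/def2-SVP, 7.7 eV, is larger than the gap from the HOMO of partner A to the LUMO of partner B at B3LYP-D3(BJ)/def2-SVP, 5.4 eV. Charge moves between the partners too: partner A has given up 0.13 e of charge at the transition state, and partner B has taken up 0.13 e of charge at the transition state.

Energies last. What follows is free energy (low modes after Grimme, 1 atm) at ωB97M-V/def2-TZVP on geometries from B3LYP-D3(BJ)/def2-SVP in the gas phase wherever nothing else is named, with each barrier counted from the separated molecules. Over the whole step the calculation has a reaction energy in free energy (low modes after Grimme, 1 atm) between the separate, relaxed molecules of the two sides at ωB97M-V/def2-TZVP//B3LYP-D3(BJ)/def2-SVP in the gas phase that comes to -42.6 kcal/mol. Then the cost of reaching the saddle point: the electronic distortion energy of partner A at B3LYP-D3(BJ)/def2-SVP in the gas phase, 9.5 kcal/mol, is smaller than that of partner B, 12.5 kcal/mol. The 9.5 kcal/mol of electronic energy to distort partner A, the 12.5 kcal/mol of electronic energy to distort partner B and the electronic interaction energy of -20.0 kcal/mol between them add up to the barrier of 2.0 kcal/mol in electronic energy above the separated molecules at B3LYP-D3(BJ)/def2-SVP in the gas phase. The climb that counts here comes out as a barrier of 27.6 kcal/mol in free energy (low modes after Grimme, 1 atm) above the separated molecules at ωB97M-V/def2-TZVP//B3LYP-D3(BJ)/def2-SVP in the gas phase. The blind forecast of 23.0 kcal/mol for the barrier in free energy (low modes after Grimme, 1 atm) above the separated molecules at ωB97M-V/def2-TZVP//B3LYP-D3(BJ)/def2-SVP in the gas phase was 4.6 kcal/mol too low.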